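I start with the ring of atoms where the bonds change, and I read the step from its structures: `C[C:4](C)=[N+:9]=[N-:3].C[C:2]#[C:8]C1OCCO1>>C[C:4]1(C)[N:9]=[N:3][C:2](C)=[C:8]1C1OCCO1`. At the saddle point the reacting atoms form a ring of five: C4, N9, N3, C2 and C8. I go around it once. C4 carries two methyl groups and sits at the carbon end of the diazo unit. N3 is the terminal nitrogen of that unit. C2 carries a methyl group. C8 carries the ring with two oxygens. Two bonds form: C4-C8 and N3-C2. C4-N9 drops to a single bond. C8-C2 drops to a double bond.

As drawn, from left to right, this step is a 1,3-dipolar cycloaddition of a diazo compound to an alkyne.

Now the calculation. The saddle point and the minima on both sides were optimised at B3LYP-D3(BJ)/def2-SVP, and every other level here is a single point on those structures. I have two questions. What does each other level do to the barrier? And what value does the barrier take at each level? I fix the convention now: unless something else is named, an energy here is an electronic energy at B3LYP-D3(BJ)/def2-SVP in the gas phase and a barrier is counted from the complex of the two partners.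

I take the shifts one name at a time, and I leave the change of basis set for the end of the list. To begin, set against B3LYP-D3(BJ)/def2-SVP, B3LYP/def2-SVP//B3LYP-D3(BJ)/def2-SVP raises the barrier, counted from the complex of the two partners, by 3.4 kcal/mol; both barriers are in electronic energy in the gas phase. Next, set against B3LYP-D3(BJ)/def2-SVP, PBE0-D3(BJ)/def2-SVP//B3LYP-D3(BJ)/def2-SVP moves the barrier, counted from the complex of the two partners, by 0.8 kcal/mol: the two values count as about the same; both barriers are in electronic energy in the gas phase. Then, set against B3LYP-D3(BJ)/def2-SVP, M06-2X/6-31G(d)//B3LYP-D3(BJ)/def2-SVP moves the barrier, counted from the complex of the two partners, by 0.6 kcal/mol: the two values count as about the same; both barriers are in electronic energy in the gas phase. To close the list, set against B3LYP-D3(BJ)/def2-SVP, ωB97M-V/def2-TZVP//B3LYP-D3(BJ)/def2-SVP raises the barrier, counted from the complex of the two partners, by 1.2 kcal/mol; both barriers are in electronic energy in the gas phase.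

Now I turn to the barriers themselves, in the same order. My reference is a barrier that comes to 15.6 kcal/mol in electronic energy above the complex of the two partners at B3LYP-D3(BJ)/def2-SVP in the gas phase. I write down a barrier that comes to 19.0 kcal/mol in electronic energy above the complex of the two partners at B3LYP/def2-SVP//B3LYP-D3(BJ)/def2-SVP in the gas phase. Next on my list stands a barrier that comes to 14.8 kcal/mol in electronic energy above the complex of the two partners at PBE0-D3(BJ)/def2-SVP//B3LYP-D3(BJ)/def2-SVP in the gas phase. Then I note a barrier that comes to 16.2 kcal/mol in electronic energy above the complex of the two partners at M06-2X/6-31G(d)//B3LYP-D3(BJ)/def2-SVP in the gas phase. The list closes with a barrier that comes to 16.8 kcal/mol in electronic energy above the complex of the two partners at ωB97M-V/def2-TZVP//B3LYP-D3(BJ)/def2-SVP in the gas phase.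

One question is left. What separates the two ends of the path at each level? My reference here is a -51.2 kcal/mol reaction energy in electronic energy between the minima at the two ends of the path at B3LYP-D3(BJ)/def2-SVP in the gas phase. I write down a -46.5 kcal/mol reaction energy in electronic energy between the minima at the two ends of the path at B3LYP/def2-SVP//B3LYP-D3(BJ)/def2-SVP in the gas phase. Next on my list stands a -60.0 kcal/mol reaction energy in electronic energy between the minima at the two ends of the path at PBE0-D3(BJ)/def2-SVP//B3LYP-D3(BJ)/def2-SVP in the gas phase. Then I note a -58.4 kcal/mol reaction energy in electronic energy between the minima at the two ends of the path at M06-2X/6-31G(d)//B3LYP-D3(BJ)/def2-SVP in the gas phase. The list closes with a -57.0 kcal/mol reaction energy in electronic energy between the minima at the two ends of the path at ωB97M-V/def2-TZVP//B3LYP-D3(BJ)/def2-SVP in the gas phase.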